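Which bonds change in `c1ccc([C@:1]23[CH:3]=[CH:6][C@H:7]([CH:5]=[CH:4]2)[CH2:8][CH2:2]3)nc1>>c1ccc(-[c:1]2[cH:3][cH:6][cH:7][cH:5][cH:4]2)nc1.[CH2:8]=[CH2:2]`, and how high is the barrier of this step?

Begin with the bonds that have to go: C1-C2 and C7-C8 break, and no bond forms between atoms that were unbonded in the reactant. As drawn, from left to right, this step is a retro-Diels-Alder loss of an alkene from a bicyclooctadiene to an arene.

Look at the reactant. Its bicyclic skeleton holds eight carbons, C1 to C8, and C1 and C7 are the two bridgehead atoms. Three bridges run between them. One is the double bond C3-C6, with C3 on C1 and C6 on C7. The second is the double bond C5-C4, with C4 on C1 and C5 on C7. The third is a saturated bridge of two methylene groups, with C2 on C1 and C8 on C7.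

What sits at the reacting atoms? C1 carries no hydrogen: its fourth bond goes to a pyridine ring, at the ring carbon next to the nitrogen. C7 carries one hydrogen, C3, C4, C5 and C6 carry one each, and C2 and C8 carry two each. None of the bonds inside the pyridine ring changes.

On the right stand two molecules. C2 and C8 leave as ethene, in which C8-C2 rises to a double bond. The six atoms C1, C3, C6, C7, C5 and C4 now make a benzene ring: C1-C3, C1-C4, C6-C7 and C7-C5 gain double-bond character, and C3-C6 and C5-C4, double as drawn in the reactant, become bonds of that ring. C1 bears the pyridine ring as the substituent of the new arene, and C7 keeps its hydrogen.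

Geometries from B3LYP-D3(BJ)/def2-SVP; on them electronic energies in the gas phase, barriers from the reactant at its lowest located minimum. At M06-2X/def2-TZVP this step's barrier is 29.7 kcal/mol, at ωB97M-V/def2-TZVP 33.0 kcal/mol: a move by +3.3 kcal/mol. For that change the class's median is +3.2 kcal/mol over 113 steps computed alike; eight of ten lie between +2.9 kcal/mol and +3.5 kcal/mol; this step lies inside that span. What to allow for on a next step of this class computed alike: 0.3 kcal/mol around the barrier at M06-2X/def2-TZVP with the class's median added, as in eight of ten or more of these steps. This step's own sum, 32.9 kcal/mol, misses its barrier at ωB97M-V/def2-TZVP by 0.1 kcal/mol: within the allowance; taken as it is, the barrier at M06-2X/def2-TZVP misses that at ωB97M-V/def2-TZVP by 3.3 kcal/mol; this step is one of the 113 steps counted.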